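The forecaster's first thought on seeing the structures, as I retell it to myself, was that this should be a migration. The forecaster reasoned that the carboxyl carbon would leave the nitrogen and land on the far alkene carbon. I want to follow that thought, then check it item by item.

Let me read the drawing for myself. The starting molecule is `C/[CH:5]=[C:4](/O)[N:6](N)[C:3](=O)O`. C3 is the carboxyl carbon, and it hangs on N6. N6 also carries an amino group and is joined to C4. C4 bears a hydroxyl group and is double-bonded to C5, which carries the methyl group. The product is `C[CH:5]([C:3](=O)O)/[C:4](O)=[N:6]/N`. There C3 sits on C5. So C3-C5 forms. N6-C3 breaks. In the drawing N6-C4 rises to a double bond, and C4-C5 drops to a single bond. The reacting atoms C3, N6, C4 and C5 close a ring of four atoms at the transition state.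

Now the forecaster's argument. The forecaster thought that the nitrogen lone pair would feed into the alkene, so that C5 would act as the nucleophilic end. It reasoned that C3, with its two oxygens, would be the electrophilic end. The forecaster pictured an attack of C5 on C3 that should go along with the cleavage at nitrogen. It expected poor overlap in so small a ring, since the migrating carbon would have to reach both ends at once. The forecaster judged that the amino and hydroxyl groups could help the nitrogen end somewhat, but that they would not remove the cost of the ring. From this the forecaster concluded that the barrier should be high. On geometry, the forecaster argued that the breaking bond should be strong and that the new carbon-carbon bond would develop slowly. It therefore expected both partial bonds to be stretched at the saddle point. It expected the two changes to run in parallel and the transition state to be central.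

I turn to the calculation. Geometry comes before energy. I ask how close C3 has come to C5. The optimised saddle point has a C3-C5 distance of 2.12 Å at the transition state, and the path ends with a C3-C5 distance of 1.52 Å at the product end of the path. The blind forecast of 2.10 Å for C3-C5 at the transition state was 0.02 Å too short, which counts as a hit.

Next the bond to nitrogen. It starts with an N6-C3 distance of 1.38 Å at the reactant end of the path, and at the top I find an N6-C3 distance of 1.51 Å at the transition state. On this length, the forecast of 1.95 Å for N6-C3 was 0.44 Å too long.

What moves at the top? The saddle point carries a single imaginary frequency of 400i cm-1. Within that mode, C3-C5 makes up 93% of the stretching of the two forming and breaking bonds in the imaginary mode.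

Now I need an energy, and a convention for it: energies are given in electronic energy at B3LYP-D3(BJ)/def2-SVP in the gas phase, unless something else is named, and a barrier is counted from the minimum at the reactant end of the path. The climb comes out as a 49.3 kcal/mol barrier in electronic energy above the minimum at the reactant end of the path at B3LYP-D3(BJ)/def2-SVP in the gas phase. The blind forecast of 38.0 kcal/mol for the barrier in electronic energy above the minimum at the reactant end of the path at B3LYP-D3(BJ)/def2-SVP in the gas phase was 11.3 kcal/mol too low. For the whole step, the computed path has a reaction energy of -5.6 kcal/mol in electronic energy between the minima at the two ends of the path at B3LYP-D3(BJ)/def2-SVP in the gas phase.

One question is left: how far along the path does the top stand? I need a definition here: by bond order is meant the Wiberg bond order in the IAO basis, by charge the IAO charge. For the new bond, C3-C5 stands at 43% of its change in bond order at the transition state. For the bond to nitrogen, N6-C3 stands at 30% of its change in bond order. Over both, the two forming and breaking bonds have made 36% of their change in bond order on average. The other two ring bonds show an N6-C4 bond order of 1.40 and a C4-C5 bond order of 1.14. As to the position of the top, the blind forecast that the transition state would be central does not hold: the transition state is early.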